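The forecaster saw the drawn structures, the list of bonds that change, and the method and medium of the calculation; it saw no computed number. The reactant `C=[C:5](C)[C:2](=[O:8])[N:6](C)C` carries a carbonyl carbon, C2, bonded to the vinyl carbon C5, to the dimethylamino nitrogen N6 and to the oxygen O8. On the product side stand two molecules, `[O+:8]#[C-:2]` and `C=[C:5](C)[N:6](C)C`. Between the two drawings C2-C5 breaks, N6-C2 breaks, and N6-C5 forms. The reacting atoms C2, C5 and N6 make a ring of three atoms at the transition state.

From these structures the forecaster reasoned that two strong single bonds would have to be loosened and that the stabilisation of the amide group would be given up. It thought that a three-centre arrangement could offer only limited compensation, so the barrier should be very high. The forecaster argued that the lone pair on nitrogen could reach for C5 while C2 kept some hold on nitrogen. It reasoned that the vinyl pi system at C5 should help the migration as well, so the barrier was expected somewhat below that of the simplest alkyl cases. For the geometry, the forecaster pictured an aminocarbonyl unit handing its nitrogen over to C5. The N6-C2 bond was expected to be lengthened from its amide value but not released. The N6-C5 contact was expected to be clearly longer than in the final enamine, though well shortened from the nonbonded separation of the reactant. The forecaster judged that the forming and breaking bonds would each stand near the middle of their change, and it reasoned that the barrier should lie high above both sides. It concluded that the transition state would be central.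

The RGD1 data set gives the saddle point and the energies: electronic energies at B3LYP-D3/TZVP in the gas phase, each side as the set optimised it, each molecule on its own. Ours, on the set's geometries, are the bond orders (Wiberg, IAO basis) and the IAO charges, at B3LYP-D3(BJ)/def2-SVP. The set assigned the saddle point to this reaction with a trained classifier, and it reports no path followed from it at a DFT level.

The geometry of the three-membered ring comes before the energies. For the new bond, the optimised saddle point has N6-C5 measuring 1.75 Å at the transition state. On this distance, the forecast of 1.85 Å for N6-C5 came out 0.10 Å too long, which counts as a hit. The amide bond appears with N6-C2 measuring 1.57 Å. The forecast of 1.60 Å for N6-C2 came out 0.03 Å too long, which counts as a hit. The third edge of the ring is given as C2-C5 measuring 1.80 Å; for this length no committed value stands to be judged.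

The bond orders describe the same picture in another measure. In the computed bond orders, the bond order of C2-C5 at the transition state, 0.57, is smaller than that of N6-C2, 0.83, and the new bond shows an N6-C5 bond order of 0.60 at the transition state. The carbonyl bond itself has a C2-O8 bond order of 1.89. Expressed as shares of each bond's change between reactant and product, N6-C5 has made 58% of its change in bond order, C2-C5 has made 41% of its change in bond order, and N6-C2 has made 31% of its change in bond order. Across the ring, the three forming and breaking bonds have made 43% of their change in bond order on average. As to the position of the saddle point, the blind forecast that the transition state would be central holds: the saddle point is central.

The energies complete the case. For the extrusion of `[C-]#[O+]` the data set has a 21.0 kcal/mol reaction energy. The back reaction, in which the two product molecules recombine, meets a reverse barrier above the separate products that comes to 72.8 kcal/mol. In the forward direction the calculation finds a barrier of 93.8 kcal/mol above the reactant. Regarding this height, the blind forecast of 88.0 kcal/mol for the barrier came out 5.8 kcal/mol too low.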